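Read the drawing first: `C/[CH:9]=[N+:2](/C)[O-:4].c1cncc(C[C:7]#[CH:8])c1>>C[C@@H:9]1[N:2](C)[O:4][C:7](Cc2cccnc2)=[CH:8]1`. C9 bears a methyl group and a hydrogen and is doubly bonded to N2. N2 bears another methyl group and O4; it carries the formal positive charge and O4 the formal negative one. C8 is the terminal alkyne carbon and bears a hydrogen. C7, its partner in the triple bond, bears a methylene group that leads to a pyridine ring.

Which bonds change? C9-C8 forms, O4-C7 forms, C9-N2 drops to a single bond, and C7-C8 drops to a double bond. The product holds a five-membered ring of three carbons, one nitrogen and one oxygen. The step drawn here, read from left to right, is a 1,3-dipolar cycloaddition of a nitrone to an alkyne.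

What would one expect from the structures alone? The forecaster judged the pyridine ring on its methylene to be essentially an alkyl substituent. It reasoned that the ring nitrogen was too remote to conjugate with the triple bond. The forecaster thought the simple nitrone neither strongly stabilized nor strongly activated. It argued that the alkyne would react a little sluggishly because the transition state would have to bend the linear framework. The forecaster expected an ordinary dipolarophile with a barrier to match. It reasoned that two pi bonds would be traded for two new sigma bonds. It expected an exothermic step, and that forming the ring would cost little.

How high is the climb? The setting comes first: the setting, unless another is named: electronic energy, ωB97M-V/def2-TZVP//B3LYP-D3(BJ)/def2-SVP, the gas phase, with a barrier measured from the separated molecules. Here the calculation gives a barrier that comes to 11.5 kcal/mol in electronic energy above the separated molecules at ωB97M-V/def2-TZVP//B3LYP-D3(BJ)/def2-SVP in the gas phase. The blind forecast of 18.0 kcal/mol for the barrier in electronic energy above the separated molecules at ωB97M-V/def2-TZVP//B3LYP-D3(BJ)/def2-SVP in the gas phase proved 6.5 kcal/mol too high.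

What happens when the kind of energy changes? Zero-point energy is the first addition, and it leaves a barrier that comes to 13.0 kcal/mol in electronic energy with zero-point energy above the separated molecules at ωB97M-V/def2-TZVP//B3LYP-D3(BJ)/def2-SVP in the gas phase. Enthalpy comes next, with a barrier that comes to 12.3 kcal/mol in enthalpy above the separated molecules at ωB97M-V/def2-TZVP//B3LYP-D3(BJ)/def2-SVP in the gas phase. The harmonic free energy then shows a barrier that comes to 26.9 kcal/mol in free energy (harmonic, 1 atm) above the separated molecules at ωB97M-V/def2-TZVP//B3LYP-D3(BJ)/def2-SVP in the gas phase.

The treatment of low modes after Grimme gives each vibration an entropy between that of a harmonic oscillator and that of a free rotor, the closer to the rotor the softer the vibration, while zero-point energy and enthalpy stay harmonic. With this treatment the calculation arrives at a barrier that comes to 27.2 kcal/mol in free energy (low modes after Grimme, 1 atm) above the separated molecules at ωB97M-V/def2-TZVP//B3LYP-D3(BJ)/def2-SVP in the gas phase.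

The standard state is the remaining choice. Under the other standard state the harmonic treatment yields a barrier that comes to 25.0 kcal/mol in free energy (harmonic, 1 M) above the separated molecules at ωB97M-V/def2-TZVP//B3LYP-D3(BJ)/def2-SVP in the gas phase. The treatment after Grimme then stands at a barrier that comes to 25.3 kcal/mol in free energy (low modes after Grimme, 1 M) above the separated molecules at ωB97M-V/def2-TZVP//B3LYP-D3(BJ)/def2-SVP in the gas phase.

From where is the barrier counted? Every figure so far starts at the separated molecules. The two partners also form a complex, and from that minimum the calculation reports a barrier that comes to 19.7 kcal/mol in electronic energy above the complex of the two partners at ωB97M-V/def2-TZVP//B3LYP-D3(BJ)/def2-SVP in the gas phase.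

A further question is how far apart the two zeros lie. Counted from the complex of the two partners the barrier in electronic energy at B3LYP-D3(BJ)/def2-SVP in the gas phase is 11.4 kcal/mol higher than counted from the separated molecules. Keep basis-set superposition in mind: with a double-zeta basis, partners that sit close use each other's basis functions, so the complex and the saddle point both come out a few kcal/mol too low relative to the separated molecules.

Where does the step lead? The path ends in a -43.8 kcal/mol reaction energy in electronic energy between the minima at the two ends of the path at ωB97M-V/def2-TZVP//B3LYP-D3(BJ)/def2-SVP in the gas phase. The calculation also holds a -40.4 kcal/mol reaction energy in electronic energy between the minima at the two ends of the path at B3LYP-D3(BJ)/def2-SVP in the gas phase. The two sides show a -52.0 kcal/mol reaction energy in electronic energy between the separate, relaxed molecules of the two sides at ωB97M-V/def2-TZVP//B3LYP-D3(BJ)/def2-SVP in the gas phase. The blind forecast of -41.0 kcal/mol for the reaction energy in electronic energy between the separate, relaxed molecules of the two sides at ωB97M-V/def2-TZVP//B3LYP-D3(BJ)/def2-SVP in the gas phase proved 11.0 kcal/mol too high.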